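The case is small enough to read in full from its structures: `CC(C)[C:1]#[CH:5].C1CO[BH:3]O1>>CC(C)/[CH:1]=[CH:5]/[B:3]1OCCO1`. On the alkyne, C1 bears the isopropyl group and C5 bears a single hydrogen, at the end of the chain. On the other partner, B3 stands in a five-membered ring with two oxygen atoms and two carbon atoms, and it carries the hydrogen H3 as its third substituent. The reacting atoms therefore have as neighbours an isopropyl group on one alkyne carbon, a hydrogen on the other, and two ring oxygen atoms on boron. Comparing the two sides of the drawing, two bonds form, C5-B3 and C1-H3, and one breaks, B3-H3. The link C5-C1, a triple bond in the alkyne, is drawn as a double bond in the product, where C5 holds the boron ring and C1 holds the former H3 beside the isopropyl group. As drawn, from left to right, this step is a hydroboration of an alkyne by a free monomeric borane, boron and hydrogen adding to one side over four centres.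

The saddle point of this step and the minima on both sides were optimised at B3LYP-D3(BJ)/def2-SVP in the gas phase, and each other level discussed in this case is a single point on those geometries. Three questions stay open at this stage. How high does the saddle point stand above the separated molecules? What does each other level give for that quantity? How far, and in which direction, does each value lie from the one at the level of the geometry?

Unless the sentence names something else, read every energy as electronic energy at B3LYP-D3(BJ)/def2-SVP in the gas phase and every barrier as measured from the separated molecules. For the reference value, the calculation gives a barrier of 30.0 kcal/mol in electronic energy above the separated molecules at B3LYP-D3(BJ)/def2-SVP in the gas phase. Taking the levels in the order of their names, the list continues with a barrier of 37.1 kcal/mol in electronic energy above the separated molecules at B3LYP/6-31G(d)//B3LYP-D3(BJ)/def2-SVP in the gas phase. Next stands a barrier of 34.8 kcal/mol in electronic energy above the separated molecules at B3LYP-D3(BJ)/def2-TZVP//B3LYP-D3(BJ)/def2-SVP in the gas phase. The following name in the list brings a barrier of 23.4 kcal/mol in electronic energy above the separated molecules at PBE0-D3(BJ)/def2-SVP//B3LYP-D3(BJ)/def2-SVP in the gas phase. With the second basis set, that name brings a barrier of 27.4 kcal/mol in electronic energy above the separated molecules at PBE0-D3(BJ)/def2-TZVP//B3LYP-D3(BJ)/def2-SVP in the gas phase. The list closes with a barrier of 32.0 kcal/mol in electronic energy above the separated molecules at ωB97X-D/6-311+G(d,p)//B3LYP-D3(BJ)/def2-SVP in the gas phase.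

What of the far end of the path, where the product stands against the reactants? In the same order, the step opens with a -52.6 kcal/mol reaction energy in electronic energy between the separate, relaxed molecules of the two sides at B3LYP-D3(BJ)/def2-SVP in the gas phase. The second entry is a -48.5 kcal/mol reaction energy in electronic energy between the separate, relaxed molecules of the two sides at B3LYP/6-31G(d)//B3LYP-D3(BJ)/def2-SVP in the gas phase. Then comes a -48.0 kcal/mol reaction energy in electronic energy between the separate, relaxed molecules of the two sides at B3LYP-D3(BJ)/def2-TZVP//B3LYP-D3(BJ)/def2-SVP in the gas phase. The next entry is a -57.1 kcal/mol reaction energy in electronic energy between the separate, relaxed molecules of the two sides at PBE0-D3(BJ)/def2-SVP//B3LYP-D3(BJ)/def2-SVP in the gas phase. Its companion is a -53.0 kcal/mol reaction energy in electronic energy between the separate, relaxed molecules of the two sides at PBE0-D3(BJ)/def2-TZVP//B3LYP-D3(BJ)/def2-SVP in the gas phase. The closing entry is a -50.7 kcal/mol reaction energy in electronic energy between the separate, relaxed molecules of the two sides at ωB97X-D/6-311+G(d,p)//B3LYP-D3(BJ)/def2-SVP in the gas phase.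

The last of the three questions concerns the distance of each barrier from the reference value, and the levels keep their order. To begin, set against B3LYP-D3(BJ)/def2-SVP, B3LYP/6-31G(d)//B3LYP-D3(BJ)/def2-SVP raises the barrier, counted from the separated molecules, by 7.1 kcal/mol; both barriers are in electronic energy in the gas phase. Next in line, set against B3LYP-D3(BJ)/def2-SVP, B3LYP-D3(BJ)/def2-TZVP//B3LYP-D3(BJ)/def2-SVP raises the barrier, counted from the separated molecules, by 4.8 kcal/mol; both barriers are in electronic energy in the gas phase. Turning to the following name, set against B3LYP-D3(BJ)/def2-SVP, PBE0-D3(BJ)/def2-SVP//B3LYP-D3(BJ)/def2-SVP lowers the barrier, counted from the separated molecules, by 6.6 kcal/mol; both barriers are in electronic energy in the gas phase. With the second basis set, set against B3LYP-D3(BJ)/def2-SVP, PBE0-D3(BJ)/def2-TZVP//B3LYP-D3(BJ)/def2-SVP lowers the barrier, counted from the separated molecules, by 2.6 kcal/mol; both barriers are in electronic energy in the gas phase. Finally, set against B3LYP-D3(BJ)/def2-SVP, ωB97X-D/6-311+G(d,p)//B3LYP-D3(BJ)/def2-SVP raises the barrier, counted from the separated molecules, by 2.0 kcal/mol; both barriers are in electronic energy in the gas phase.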